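`Fc1c(F)c(F)c(-c2cnc[c:3]([N:6]=[N+:2]=[N-:4])[n:9]2)c(F)c1F`

Two pyrazine rings are compared here, each with an azide group on C3 and another substituent on the ring carbon at the other side of N9, the ring nitrogen next to C3. In the one reactant, `Fc1c(F)c(F)c(-c2cnc[c:3]([N:6]=[N+:2]=[N-:4])[n:9]2)c(F)c1F`, that substituent is a pentafluorophenyl group, a benzene ring that carries five fluorine atoms and is joined to the pyrazine through carbon. In the other reactant, `C[Si](C)(C)Oc1cnc[c:3]([N:6]=[N+:2]=[N-:4])[n:9]1`, it is a trimethylsiloxy group, joined through oxygen, with a silicon atom that bears three methyl groups. Everything else in the two molecules is the same.

The azide chain runs from C3 through N6 and N2 to N4, its end atom, which carries the formal negative charge as drawn. The step, drawn for the pentafluorophenyl member, is `Fc1c(F)c(F)c(-c2cnc[c:3]([N:6]=[N+:2]=[N-:4])[n:9]2)c(F)c1F>>Fc1c(F)c(F)c(-c2cnc[c:3]3[n:6][n:2][n:4][n:9]23)c(F)c1F`. N9-N4 is the new bond: it joins the end of the azide chain to the ring nitrogen and closes a ring. The trimethylsiloxy member closes in the same way. The product of either reaction holds a five-membered ring fused to the six-membered one.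

The varied group stands on no atom that gains a bond. It sits on the neighbour of N9, and it stays attached throughout. Does a group in that position alter the barrier of this closure, and by how much? Is the saddle point on the way to N9-N4 altered too? Where does each reaction end?

The setting, unless another is named: electronic energy, ωB97M-V/def2-TZVP//B3LYP-D3(BJ)/def2-SVP, the gas phase, with a barrier measured from the minimum at the reactant end of the path. In the calculation, going from the pentafluorophenyl member to the trimethylsiloxy member raises the barrier in electronic energy above the minimum at the reactant end of the path at ωB97M-V/def2-TZVP//B3LYP-D3(BJ)/def2-SVP in the gas phase by 2.7 kcal/mol, from 21.4 kcal/mol to 24.1 kcal/mol. Beside these stands a 22.0 kcal/mol barrier in electronic energy above the minimum at the reactant end of the path at B3LYP-D3(BJ)/def2-SVP in the gas phase for the pentafluorophenyl member. Its counterpart is a 24.4 kcal/mol barrier in electronic energy above the minimum at the reactant end of the path at B3LYP-D3(BJ)/def2-SVP in the gas phase for the trimethylsiloxy member.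

Now the two saddle points, each taken on its own terms. By bond order is meant the Wiberg bond order in the IAO basis, by charge the IAO charge, at B3LYP-D3(BJ)/def2-SVP. The one bond that the drawing makes new is N9-N4. For that bond, the share of its change in bond order that N9-N4 has made at the transition state of the pentafluorophenyl member, 39%, and that at the transition state of the trimethylsiloxy member, 43%, are about the same. On the position of each saddle point along the path, the transition state of the pentafluorophenyl member is early, and the transition state of the trimethylsiloxy member is central.

Where does each step end? The reaction energy in electronic energy between the minima at the two ends of the path at ωB97M-V/def2-TZVP//B3LYP-D3(BJ)/def2-SVP in the gas phase for the pentafluorophenyl member, -1.5 kcal/mol, is lower than that for the trimethylsiloxy member, 3.5 kcal/mol.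

The charges on the two atoms being joined remain. N9 is the atom beside the varied group. At that atom, the charge on N9 at the transition state of the trimethylsiloxy member, -0.19 e, is more negative than that at the transition state of the pentafluorophenyl member, -0.16 e. The other end of the new bond is N4, at the tip of the azide chain, where the charge on N4 at the transition state of the pentafluorophenyl member, -0.06 e, is more positive than that at the transition state of the trimethylsiloxy member, -0.10 e.

Does the charge on N4 at the transition state go along with the barrier here?

In this pair the lower barrier in electronic energy above the minimum at the reactant end of the path at ωB97M-V/def2-TZVP//B3LYP-D3(BJ)/def2-SVP in the gas phase goes with the less negative charge on N4 at the transition state.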